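Here is the molecule we talked about: `C[O:11][c:3]1ccc[cH:4][c:6]1-[n:10]1[c:8](-[c:7]2c(F)ccc[cH:1]2)nn[c:9]1[S:2]CC(=O)Nc1ccc(F)cc1`. Start at the far end, at the fluorophenyl ring, where the fluorine sits opposite the amide nitrogen. Walk along the amide to its carbonyl, then on to a methylene and to S2, the thioether sulfur. S2 leads to C9 of the triazole ring, whose neighbour N10 holds the methoxyphenyl ring through N10-C6, the bond we care about. Across the triazole, C8 carries C7 of a second fluorophenyl ring, with its fluorine beside C7. OrbMol v2 (a neural network potential) gave the energies and structures. Of the four atoms beside the axis, C3 bears a methoxy group, C4 bears a hydrogen, C9 bears a sulfur substituent and C8 bears an aryl ring. The motion is a biaryl-type turn through the plane. Going through the plane brings C9 past C4 and C8 past C3. The drawing leaves several things open. How far from edge-on do the rings sit at each stationary point, and what happens to N10-C6 along the way? How tight do the contacts get on each flank as the groups go by? Does the fluorophenyl ring on C8 stay still while the main bond turns? What does the passage cost, and where does it end? The potential mimics ωB97M-V in def2-TZVPD. Take the shape first. At the transition state the twist of one ring against the other comes to 8°; it is about 80° in the first minimum and about 65° in the second minimum. The torsion C9-N10-C6-C3 measures -175° in the transition state. In the first minimum N10-C6 is 1.43 Å, at the saddle point 1.45 Å, in the second minimum 1.43 Å. Where C9 passes C4, S2···H4 closes to 2.25 Å in the transition structure. Where C8 passes C3, C7···O11 closes to 2.54 Å at the saddle point. C8-C7 turns as well on the way. Now the energies. The measure is gas-phase electronic energy, from the first minimum. The full turn takes a climb of 22.5 kcal/mol to the saddle point. The path began from a single initial conformer. The end lies at 0.7 kcal/mol against the start, which counts as level. Only this passage was computed, not the one that brings C9 past C3.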